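Before any number, what do the structures themselves say? In `C=C/[CH:5]=[CH:6]\[CH:3]=[CH:2]/[CH2:8]c1cccc([N+](=O)[O-])c1` the carbon C8 is a methylene end, and H8 is one of its two hydrogens. C8 also bears a phenyl ring with a nitro group in the meta position. At the far end of the reacting stretch, C5 bears a vinyl group. Between these two carbons lie C2, C3 and C6, and the chain is drawn with double bonds at C2-C3 and C6-C5.

What has to change on the way to `C=C[CH2:5]/[CH:6]=[CH:3]\[CH:2]=[CH:8]\c1cccc([N+](=O)[O-])c1`? H8-C8 breaks and H8-C5 forms, which moves one hydrogen from the carbon next to the ring to the carbon next to the vinyl group. C8-C2 rises to a double bond, and so does C3-C6. C2-C3 drops to a single bond, and so does C6-C5.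

The drawings stop there. They leave two things open: how high is the barrier, and what is the energy balance between the two sides? A sceptic adds a third question: how much of each answer depends on the level of theory?

The saddle point and the minima on both sides were optimised at B3LYP-D3(BJ)/def2-SVP. All other levels here are single points on those geometries. Unless something else is named, an energy here is an electronic energy at B3LYP-D3(BJ)/def2-SVP in the gas phase, and a barrier is counted from the reactant at its lowest located minimum.

So what does the starting level say? The calculation finds a 36.0 kcal/mol barrier in electronic energy above the reactant at its lowest located minimum at B3LYP-D3(BJ)/def2-SVP in the gas phase. Between the two sides stands a reaction energy in electronic energy between the separate, relaxed molecules of the two sides at B3LYP-D3(BJ)/def2-SVP in the gas phase that comes to 0.9 kcal/mol.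

Now keep the basis set and change only the functional. What becomes of the barrier? The saddle point now carries a 34.0 kcal/mol barrier in electronic energy above the reactant at its lowest located minimum at PBE0-D3(BJ)/def2-SVP//B3LYP-D3(BJ)/def2-SVP in the gas phase. And the two sides? For them there is a reaction energy in electronic energy between the separate, relaxed molecules of the two sides at PBE0-D3(BJ)/def2-SVP//B3LYP-D3(BJ)/def2-SVP in the gas phase that comes to 1.0 kcal/mol. The shift needs stating as well: set against B3LYP-D3(BJ)/def2-SVP, PBE0-D3(BJ)/def2-SVP//B3LYP-D3(BJ)/def2-SVP lowers the barrier, counted from the reactant at its lowest located minimum, by 2.0 kcal/mol, both in electronic energy in the gas phase.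

What happens with another functional at two basis sets? The next two levels share a functional and differ in basis set. Take the first of the pair. Its single points yield a 38.5 kcal/mol barrier in electronic energy above the reactant at its lowest located minimum at M06-2X/6-31G(d)//B3LYP-D3(BJ)/def2-SVP in the gas phase, and the two sides stand at a reaction energy in electronic energy between the separate, relaxed molecules of the two sides at M06-2X/6-31G(d)//B3LYP-D3(BJ)/def2-SVP in the gas phase that comes to 0.8 kcal/mol. Set against B3LYP-D3(BJ)/def2-SVP, M06-2X/6-31G(d)//B3LYP-D3(BJ)/def2-SVP raises the barrier, counted from the reactant at its lowest located minimum, by 2.5 kcal/mol, both in electronic energy in the gas phase.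

And the second of the pair? Its barrier is a 39.4 kcal/mol barrier in electronic energy above the reactant at its lowest located minimum at M06-2X/def2-TZVP//B3LYP-D3(BJ)/def2-SVP in the gas phase. For the two sides the calculation has a reaction energy in electronic energy between the separate, relaxed molecules of the two sides at M06-2X/def2-TZVP//B3LYP-D3(BJ)/def2-SVP in the gas phase that comes to 0.8 kcal/mol. Set against B3LYP-D3(BJ)/def2-SVP, M06-2X/def2-TZVP//B3LYP-D3(BJ)/def2-SVP raises the barrier, counted from the reactant at its lowest located minimum, by 3.4 kcal/mol, both in electronic energy in the gas phase.

Two levels remain, and they share a basis set. What does the first of them say? The saddle point stands at a 39.2 kcal/mol barrier in electronic energy above the reactant at its lowest located minimum at ωB97X-D/def2-TZVP//B3LYP-D3(BJ)/def2-SVP in the gas phase. The two sides are separated by a reaction energy in electronic energy between the separate, relaxed molecules of the two sides at ωB97X-D/def2-TZVP//B3LYP-D3(BJ)/def2-SVP in the gas phase that comes to 1.0 kcal/mol. Set against B3LYP-D3(BJ)/def2-SVP, ωB97X-D/def2-TZVP//B3LYP-D3(BJ)/def2-SVP raises the barrier, counted from the reactant at its lowest located minimum, by 3.2 kcal/mol, both in electronic energy in the gas phase.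

And the other, the last level to ask? Its single points yield a 39.1 kcal/mol barrier in electronic energy above the reactant at its lowest located minimum at ωB97M-V/def2-TZVP//B3LYP-D3(BJ)/def2-SVP in the gas phase. Beside it comes a reaction energy in electronic energy between the separate, relaxed molecules of the two sides at ωB97M-V/def2-TZVP//B3LYP-D3(BJ)/def2-SVP in the gas phase that comes to 0.7 kcal/mol. Set against B3LYP-D3(BJ)/def2-SVP, ωB97M-V/def2-TZVP//B3LYP-D3(BJ)/def2-SVP raises the barrier, counted from the reactant at its lowest located minimum, by 3.1 kcal/mol, both in electronic energy in the gas phase.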